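The labelled reaction `C[C:1](=[O:9])/[C:5](N)=[CH:3]/O>>C[C:1]1=[C:5](N)[CH:3](O)[O:9]1` carries a methyl group on C1, an amino group on C5 and a hydroxyl group on C3. Sorted by what happens to the bonds, this step stands with steps that start from one molecule, from a public data set, recomputed at one level, in which likewise a carbon-oxygen bond forms, a carbon-carbon single bond becomes a double bond, a carbon-carbon double bond becomes a single bond and a carbon-oxygen double bond becomes a single bond. The class takes in which changing bonds share an atom and leaves out all else in a structure; in size the members go up to 8 non-hydrogen atoms.

What is the reactant? It is an open chain with a ketone at C1: a double bond joins C1 to O9, and a single bond joins C1 to C5. C5 is double-bonded to C3, which also bears one hydrogen. Read along the bonds, O9, C1, C5 and C3 make a chain of four atoms with O9 and C3 at its two ends, and no bond joins those two ends.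

Which bonds change? Four do, and one of them is new. C3-O9 forms between the two ends of that chain. C5-C3 drops to a single bond. C1-C5 rises to a double bond. C1-O9 drops to a single bond. At the saddle point the reacting atoms form a ring of four atoms.

What is new in the product? A four-membered ring closed through O9, with its carbon-carbon double bond between C1 and C5. C3 now bears two oxygens, O9 and that of the hydroxyl group, along with its hydrogen.

Both barriers count from the minimum at the reactant end of the path, at B3LYP-D3(BJ)/def2-SVP in the gas phase, with geometries and harmonic frequencies of that level; in this class one molecule passes through the saddle point. Zero-point energy is what a molecule's vibrations keep at absolute zero; a barrier takes in its change from starting point to saddle point. This step has an electronic barrier of 44.5 kcal/mol; with zero-point energy it stands at 43.6 kcal/mol: a correction of -0.9 kcal/mol. Four in five of 108 counted steps of the class show a correction from -1.6 kcal/mol to -0.3 kcal/mol, median -0.9 kcal/mol; this step's correction lies inside that range. To estimate a further step of this class, take 0.9 kcal/mol off its electronic barrier and expect to be within 0.7 kcal/mol, as for at least four in five counted steps. On this step the rule predicts 43.6 kcal/mol, the calculation finds 43.6 kcal/mol, 0.0 kcal/mol away, inside the margin.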